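`COC(=O)[C@H:4]1[CH2:2][C:5](=O)[N:3]1C`

Student: How high is the barrier for splitting this four-membered lactam, and how does the number depend on the level at which it is evaluated?

Tutor: Start with the bonds. C2-C5 breaks and C4-N3 breaks. These are two opposite sides of the ring in `COC(=O)[C@H:4]1[CH2:2][C:5](=O)[N:3]1C`, whose four ring atoms are C4, C2, C5 and N3. C4 carries the methyl ester group, C2 is the ring methylene, C5 is the ring carbonyl carbon, and N3 carries a methyl group. The other two ring bonds stay and change their order: C2-C4 rises to a double bond, and N3-C5 rises to a double bond. What leaves the ring is therefore two molecules, the acrylate `[CH2:2]=[CH:4]C(=O)OC` from the C2 and C4 side, and methyl isocyanate `C[N:3]=[C:5]=O` from the N3 and C5 side. The whole change reads `COC(=O)[C@H:4]1[CH2:2][C:5](=O)[N:3]1C>>COC(=O)[CH:4]=[CH2:2].C[N:3]=[C:5]=O`, and the saddle point located for it has the ester carbonyl group s-cis to the forming C2-C4 double bond.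

Two things are open from the drawing alone. How much energy does it take to reach the saddle point? And where do the two separate products lie relative to the lactam?

Before any energy, the convention: the level is B3LYP-D3(BJ)/def2-SVP in the gas phase and the energies are given in electronic energy, unless something else is named; a barrier is counted from the reactant at its lowest located minimum. The saddle point and the minima on both sides were optimised there, and every other level is a single point on those geometries. For the climb the calculation finds a barrier in electronic energy above the reactant at its lowest located minimum at B3LYP-D3(BJ)/def2-SVP in the gas phase that comes to 56.8 kcal/mol. The fragmentation itself comes with a reaction energy in electronic energy between the separate, relaxed molecules of the two sides at B3LYP-D3(BJ)/def2-SVP in the gas phase that comes to 16.9 kcal/mol.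

Now the other levels, by name. Keeping the dispersion term and changing the basis set gives a barrier in electronic energy above the reactant at its lowest located minimum at B3LYP-D3(BJ)/6-31G(d)//B3LYP-D3(BJ)/def2-SVP in the gas phase that comes to 54.6 kcal/mol. As a shift, set against B3LYP-D3(BJ)/def2-SVP, B3LYP-D3(BJ)/6-31G(d)//B3LYP-D3(BJ)/def2-SVP lowers the barrier, counted from the reactant at its lowest located minimum, by 2.3 kcal/mol, both in electronic energy in the gas phase. Next comes that same basis set with the dispersion term left off. This single point yields a barrier in electronic energy above the reactant at its lowest located minimum at B3LYP/6-31G(d)//B3LYP-D3(BJ)/def2-SVP in the gas phase that comes to 54.7 kcal/mol, and set against B3LYP-D3(BJ)/def2-SVP, B3LYP/6-31G(d)//B3LYP-D3(BJ)/def2-SVP lowers the barrier, counted from the reactant at its lowest located minimum, by 2.1 kcal/mol, both in electronic energy in the gas phase. With the triple-zeta basis set the result is a barrier in electronic energy above the reactant at its lowest located minimum at B3LYP-D3(BJ)/def2-TZVP//B3LYP-D3(BJ)/def2-SVP in the gas phase that comes to 52.8 kcal/mol; here set against B3LYP-D3(BJ)/def2-SVP, B3LYP-D3(BJ)/def2-TZVP//B3LYP-D3(BJ)/def2-SVP lowers the barrier, counted from the reactant at its lowest located minimum, by 4.1 kcal/mol, both in electronic energy in the gas phase. The reaction energy there is a reaction energy in electronic energy between the separate, relaxed molecules of the two sides at B3LYP-D3(BJ)/def2-TZVP//B3LYP-D3(BJ)/def2-SVP in the gas phase that comes to 10.5 kcal/mol.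

What remains is the other functional on the geometry's own basis set, which has a barrier in electronic energy above the reactant at its lowest located minimum at PBE0-D3(BJ)/def2-SVP//B3LYP-D3(BJ)/def2-SVP in the gas phase that comes to 64.0 kcal/mol. For the products it has a reaction energy in electronic energy between the separate, relaxed molecules of the two sides at PBE0-D3(BJ)/def2-SVP//B3LYP-D3(BJ)/def2-SVP in the gas phase that comes to 25.7 kcal/mol. As for the barrier's shift, set against B3LYP-D3(BJ)/def2-SVP, PBE0-D3(BJ)/def2-SVP//B3LYP-D3(BJ)/def2-SVP raises the barrier, counted from the reactant at its lowest located minimum, by 7.2 kcal/mol, both in electronic energy in the gas phase.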